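The question is this: for the step `COC(=O)c1ccc([C@@H:4]2[CH:5]=[CH:3][CH2:6][O:9][S@@:1]2=O)cc1>>COC(=O)c1ccc(/[CH:4]=[CH:5]\[CH:3]=[CH2:6])cc1.O=[S:1]=[O:9]`, how high is the barrier, how long are the two breaking bonds at the transition state, and where on the path does that transition state stand?

The forecaster could see the structures of both sides, the bonds that change, the level and the medium; it could see no number of the calculation. The structures offer a good deal. The six-membered ring of the reactant runs from S1 through C4, C5, C3, C6 and O9 and back to S1. S1 also bears a doubly bonded oxygen outside the ring. C4 carries a hydrogen and a benzene ring, and that benzene ring has a methyl ester group in the para position. C5 and C3 share the carbon-carbon double bond of the ring, and C6 is a methylene end bound to O9. Two bonds break, C4-S1 and C6-O9. In the drawing, C4-C5 rises to a double bond and C3-C6 rises to a double bond. C5-C3 drops to a single bond, and O9-S1 rises to a double bond. The right side holds an aryl diene with the chain C4, C5, C3, C6, and sulfur dioxide with S1, O9 and the other oxygen of S1.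

The step drawn here, read from left to right, is a retro-hetero-Diels-Alder loss of sulfur dioxide from a sultine to a diene.

From these structures the forecaster reasoned that C4-S1 was long and weak from the outset. It argued that the aryl ring on C4 would ease the loss of that bond even with the ester group para to it. The forecaster reasoned that the unsubstituted methylene C6 would have no such help. The forecaster expected C4-S1 to be the more stretched of the two at the transition state. The forecaster judged that the weak bond and the aryl ring would keep the barrier down. It thought that sulfur dioxide and a conjugated aryl diene would make a large driving force. It concluded that the transition state should be central.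

Now to the calculation. Energies are given in free energy (harmonic, 1 M) at ωB97M-V/def2-TZVP//B3LYP-D3(BJ)/def2-SVP in the gas phase, unless something else is named, and a barrier is counted from the reactant at its lowest located minimum. The transition state computed for this step is the exo one. The height of the climb is the first thing to settle. The computed path has a barrier in free energy (harmonic, 1 M) above the reactant at its lowest located minimum at ωB97M-V/def2-TZVP//B3LYP-D3(BJ)/def2-SVP in the gas phase that comes to 30.2 kcal/mol. The blind forecast of 27.0 kcal/mol for the barrier in free energy (harmonic, 1 M) above the reactant at its lowest located minimum at ωB97M-V/def2-TZVP//B3LYP-D3(BJ)/def2-SVP in the gas phase came out 3.2 kcal/mol too low. The step as a whole comes with a -5.8 kcal/mol reaction energy in free energy (harmonic, 1 M) between the separate, relaxed molecules of the two sides at ωB97M-V/def2-TZVP//B3LYP-D3(BJ)/def2-SVP in the gas phase.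

Next, the two breaking bonds. Take the carbon-sulfur bond: the path begins with C4-S1 at 1.90 Å at the reactant end of the path and arrives at C4-S1 at 2.56 Å at the transition state. The forecast of 2.55 Å for C4-S1 came out 0.01 Å too short, which counts as a hit. The carbon-oxygen bond runs from C6-O9 at 1.43 Å at the reactant end of the path to C6-O9 at 1.89 Å at the transition state. The forecast of 2.05 Å for C6-O9 came out 0.16 Å too long.

The motion across the saddle point comes next, and the optimised structure has a single imaginary frequency of 423i cm-1. C4-S1 makes up 11% of the stretching of the two breaking bonds in the imaginary mode, and C6-O9 makes up 89% of the stretching of the two breaking bonds in the imaginary mode.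

That leaves the question of how far each bond has come, and here the charges are IAO charges and the bond orders are of Wiberg's kind, in the IAO basis, at B3LYP-D3(BJ)/def2-SVP. The bond order of C4-S1 at the transition state, 0.28, is smaller than that of C6-O9, 0.46. The carbon chain shows a bond order of 1.38 for C4-C5 at the transition state, a bond order of 1.35 for C3-C6 and a bond order of 1.47 for C5-C3. On the sulfur side stands a bond order of 1.10 for O9-S1. The four atoms of the breaking bonds can be read in pairs of charges. C4 has a charge of -0.25 e on C4 at the reactant end of the path and a charge of -0.18 e on C4 at the transition state. C6 has a charge of -0.06 e on C6 at the reactant end of the path and a charge of -0.11 e on C6 at the transition state. O9 has a charge of -0.56 e on O9 at the reactant end of the path and a charge of -0.64 e on O9 at the transition state. S1 has a charge of 1.23 e on S1 at the reactant end of the path and a charge of 1.18 e on S1 at the transition state. C4-S1 stands at 67% of its change in bond order, and C6-O9 stands at 52% of its change in bond order. On average the two breaking bonds stand at 59% of their change in bond order, with a synchronicity of 0.88 at the transition state. The blind forecast that the transition state would be central holds: the saddle point is central.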